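`CO[C:7]([CH:2]=[CH2:3])=[CH2:4].O=C[CH:9]=[CH2:6]`

As drawn, the two dienes differ in one group, and that group sits on C7: a methoxy group in `[CH2:3]=[CH:2][C:7](=[CH2:4])OC`, a methylsulfonyl group in `[CH2:3]=[CH:2][C:7](=[CH2:4])S(C)(=O)=O`. Each diene meets the same aldehyde, `[CH2:6]=[CH:9]C=O`, and everything else in the pair is identical. Two bonds form, C3-C9 and C4-C6, and a six-membered ring closes in the product. C7 stands in neither new bond, but it is the direct neighbour of C4, a diene end that takes a new bond. In the drawn product C2-C7 is a double bond and C7-C4, C2-C3 and C6-C9 are single bonds, so the varied group ends up on the double bond of the ring.

From these structures the forecaster reasoned that the methoxy group would feed electron density into the diene and raise its highest occupied orbital. It reasoned, mistakenly, that this orbital would then be largest on C3 and that the empty orbital of the aldehyde partner would be largest on C9; in fact the first is largest on C4 and the second on C6. The methylsulfonyl group was thought to do the opposite and widen the gap between the frontier orbitals. The forecaster expected the methoxy member to have the lower barrier and guessed a size for the separation between the two.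

In what follows, energies are given in electronic energy at ωB97M-V/def2-TZVP//B3LYP-D3(BJ)/def2-SVP in the gas phase, unless something else is named, and a barrier is counted from the separated molecules. Each member's transition state is the exo one; the endo paths are not compared here. The blind forecast that the methoxy member would have the lower barrier does not hold: the barrier in electronic energy above the separated molecules at ωB97M-V/def2-TZVP//B3LYP-D3(BJ)/def2-SVP in the gas phase for the methoxy member, 17.9 kcal/mol, is higher than that for the methylsulfonyl member, 14.2 kcal/mol. On the size of the separation, the blind forecast of 4.0 kcal/mol for the gap by which the methoxy member would lie below the other, both barriers taken in electronic energy above the separated molecules at ωB97M-V/def2-TZVP//B3LYP-D3(BJ)/def2-SVP in the gas phase, came out 7.7 kcal/mol too large. In the calculation, the barrier in electronic energy above the separated molecules at ωB97M-V/def2-TZVP//B3LYP-D3(BJ)/def2-SVP in the gas phase of the methoxy member lies 3.7 kcal/mol above that of the methylsulfonyl member.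

The transition states come next, taken one bond at a time, and the bond orders are of Wiberg's kind, in the IAO basis, at B3LYP-D3(BJ)/def2-SVP. C4 is bonded to C7, and the bond to ask about next is C4-C6. The share of its change in bond order that C4-C6 has made at the transition state of the methylsulfonyl member, 44%, is smaller than that at the transition state of the methoxy member, 51%. At the other diene end stands C3-C9: C3-C9 stands at 18% of its change in bond order at the transition state of the methoxy member, and C3-C9 stands at 23% of its change in bond order at the transition state of the methylsulfonyl member. Within each member the two bonds can be set against each other: at the transition state of the methoxy member, C3-C9 is less advanced than C4-C6, and at the transition state of the methylsulfonyl member, C4-C6 is further along than C3-C9. Taking the two forming bonds as a pair, the mean share of their change in bond order that the two forming bonds have made at the transition state of the methylsulfonyl member, 33%, and that at the transition state of the methoxy member, 34%, are about the same. The question of how evenly they change has its own measure: the synchronicity at the transition state of the methoxy member, 0.52, is smaller than that at the transition state of the methylsulfonyl member, 0.70. As for the position on the path, the transition state is early in both members. The end of the step is given by the product side: the reaction energy in electronic energy between the separate, relaxed molecules of the two sides at ωB97M-V/def2-TZVP//B3LYP-D3(BJ)/def2-SVP in the gas phase for the methoxy member, -45.6 kcal/mol, is higher than that for the methylsulfonyl member, -49.6 kcal/mol. Finally, the barrier in electronic energy above the separated molecules at B3LYP-D3(BJ)/def2-SVP in the gas phase for the methylsulfonyl member, 7.1 kcal/mol, is lower than that for the methoxy member, 10.0 kcal/mol.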